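Read from the drawn structures, the two partners carry their substituents directly on the reacting atoms. In `Br[C:2]#[N+:8][O-:7]` the carbon C2 bears a bromine and is triply bonded to N8, which holds a formal positive charge and is bonded to the negatively charged O7. In `O=[N+]([O-])/[CH:3]=[CH:6]/C1CC1` the alkene carbon C3 carries the nitro group and C6 carries the cyclopropyl ring, the two groups lying trans across the double bond. The product `O=[N+]([O-])[C@H:3]1[O:7][N:8]=[C:2](Br)[C@@H:6]1C1CC1` holds a ring of five atoms as drawn. Two new bonds close it: C2-C6 forms, and O7-C3 forms. The triple bond C2-N8 drops to a double bond. The double bond C6-C3 drops to a single bond. In the product the nitro-bearing carbon is therefore bonded to oxygen, and the cyclopropyl-bearing carbon to the brominated carbon. At the saddle point the reacting atoms form a ring of five atoms.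

The saddle point and the minima on both sides were optimised at B3LYP-D3(BJ)/def2-SVP, and every other level enters as a single point on those structures. How high is the barrier, and by how much does the number differ when these same structures are evaluated at each of the other four levels? As a convention, energies are given in electronic energy at B3LYP-D3(BJ)/def2-SVP in the gas phase, unless something else is named, and a barrier is counted from the separated molecules.

The shifts come before the barriers, beginning with the other basis sets under the geometry's own functional. With the first of these, going from B3LYP-D3(BJ)/def2-SVP to B3LYP-D3(BJ)/6-31G(d)//B3LYP-D3(BJ)/def2-SVP, in electronic energy in the gas phase, lowers the barrier, counted from the separated molecules, by 2.0 kcal/mol. With the second, going from B3LYP-D3(BJ)/def2-SVP to B3LYP-D3(BJ)/def2-TZVP//B3LYP-D3(BJ)/def2-SVP, in electronic energy in the gas phase, raises the barrier, counted from the separated molecules, by 2.7 kcal/mol. Two levels built on the other functional remain. For one of them, going from B3LYP-D3(BJ)/def2-SVP to ωB97X-D/def2-SVP//B3LYP-D3(BJ)/def2-SVP, in electronic energy in the gas phase, raises the barrier, counted from the separated molecules, by 4.5 kcal/mol. For the other, going from B3LYP-D3(BJ)/def2-SVP to ωB97X-D/def2-TZVP//B3LYP-D3(BJ)/def2-SVP, in electronic energy in the gas phase, raises the barrier, counted from the separated molecules, by 7.6 kcal/mol.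

The barriers themselves can now be set side by side in the same order of levels: keeping the structures of the saddle point and of the minima on both sides as B3LYP-D3(BJ)/def2-SVP gave them, the barrier in electronic energy above the separated molecules in the gas phase is 6.7 kcal/mol at B3LYP-D3(BJ)/def2-SVP, 4.7 kcal/mol at B3LYP-D3(BJ)/6-31G(d), 9.4 kcal/mol at B3LYP-D3(BJ)/def2-TZVP, 11.2 kcal/mol at ωB97X-D/def2-SVP and 14.3 kcal/mol at ωB97X-D/def2-TZVP.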